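`C[Si](C)(C)C[n:6]1[n:3][c:5](C)[o:1][c:9]1=O`

One change only: the group on N6. In `C[Si](C)(C)C[n:6]1[n:3][c:5](C)[o:1][c:9]1=O>>C[Si](C)(C)C[N-:6][N+:3]#[C:5]C.O=[C:9]=[O:1]` that group is (trimethylsilyl)methyl, and in `C[c:5]1[n:3][n:6](-c2ccccc2Cl)[c:9](=O)[o:1]1>>C[C:5]#[N+:3][N-:6]c1ccccc1Cl.O=[C:9]=[O:1]` it is 2-chlorophenyl. The ring is the same in both: C5 carries the methyl group, N3 links C5 to N6, and O1 links C5 to C9, which carries the exocyclic oxygen. Two ring bonds break, C5-O1 and N6-C9, and carbon dioxide leaves with C9 and O1. The varied group stands directly on N6, an atom that loses a bond.

Open points for later: what does the swap do to the barrier? How far has each breaking bond come at the transition state? What charge sits on the reacting atoms? And where does each member end?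

Convention for these notes: energies are given in electronic energy at ωB97M-V/def2-TZVP//B3LYP-D3(BJ)/def2-SVP in the gas phase, unless something else is named, and a barrier is counted from the reactant at its lowest located minimum. In the calculation, going from the (trimethylsilyl)methyl member to the 2-chlorophenyl member lowers the barrier in electronic energy above the reactant at its lowest located minimum at ωB97M-V/def2-TZVP//B3LYP-D3(BJ)/def2-SVP in the gas phase by 3.7 kcal/mol, from 60.7 kcal/mol to 57.0 kcal/mol.

Now the two transition states, one at a time. Notation for both: bond orders are Wiberg bond orders in the IAO basis and charges are IAO charges, at B3LYP-D3(BJ)/def2-SVP. Start from N6-C9, the bond at the varied group, and set it beside C5-O1: which one has come further? In the optimised structure, C5-O1 is further along than N6-C9 at the transition state of the (trimethylsilyl)methyl member. For the other member, at the transition state of the 2-chlorophenyl member, C5-O1 is further along than N6-C9. Along the path, the transition state is late in both members. Member against member, the two members are about the same in the share of its change in bond order that C5-O1 has made, the share of its change in bond order that N6-C9 has made and the charge on C9, all at the transition state.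

Where does the step end? For the separated products, the reaction energy in electronic energy between the separate, relaxed molecules of the two sides at ωB97M-V/def2-TZVP//B3LYP-D3(BJ)/def2-SVP in the gas phase for the (trimethylsilyl)methyl member, 54.5 kcal/mol, is higher than that for the 2-chlorophenyl member, 46.0 kcal/mol.

Back to the transition states for the charges. At the atom carrying the varied group, the structures show N6 with a charge of -0.13 e at the transition state of the (trimethylsilyl)methyl member and N6 with a charge of -0.15 e at the transition state of the 2-chlorophenyl member. Then the two ends of C5-O1. At the oxygen end, the charge on O1 at the transition state of the (trimethylsilyl)methyl member, -0.53 e, is more negative than that at the transition state of the 2-chlorophenyl member, -0.50 e. At the carbon end, the charge on C5 at the transition state of the (trimethylsilyl)methyl member, 0.20 e, is more negative than that at the transition state of the 2-chlorophenyl member, 0.25 e.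

Does the charge on C5 at the transition state go along with the barrier here?

In this pair the lower barrier in electronic energy above the reactant at its lowest located minimum at ωB97M-V/def2-TZVP//B3LYP-D3(BJ)/def2-SVP in the gas phase goes with the more positive charge on C5 at the transition state.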